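Question: for the step `C=[C:5]1O[CH:1]=[C:7](O)[N:2]1C>>C=[C:5]1O[CH:1]1/[C:7](O)=[N:2]/C`, what does a forecast made from the structures alone say about the barrier, the two critical distances and the position of the transition state, and what does the calculation give on each item?

On seeing the structures, the forecaster thought of a ring contraction. The reactant `C=[C:5]1O[CH:1]=[C:7](O)[N:2]1C` is a ring of five atoms that contains one oxygen and one nitrogen. C5 bears the methylene group outside the ring and is bonded to the ring oxygen and to N2, which carries a methyl group. C1 is bonded to the same oxygen and doubly bonded to C7, and C7 carries the hydroxyl group and is bonded to N2. In the product `C=[C:5]1O[CH:1]1/[C:7](O)=[N:2]/C` the oxygen, C5 and C1 make up a ring of three atoms, and C7 with its nitrogen hangs from C1 as a side chain. On the way N2-C5 breaks and C5-C1 forms. As drawn, N2-C7 rises to a double bond and C7-C1 drops to a single bond.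

The forecaster pictured a single shift in which the nitrogen would leave C5 with its electron pair. It reasoned that this pair would fold into the new double bond to C7, while the old double bond of C1 would be spent on the bond to C5. The forecaster argued that the reactant would give up the conjugation that runs over the hydroxyl group, the ring oxygen and the nitrogen lone pair. It thought that the small ring of the product would be costly to build, so that the step should run against the energy. The hydroxyl group and the methyl group were expected to help somewhat, but the forecaster judged that they could not offset that cost. From this the forecaster concluded that the barrier should be high. It reasoned further that a step of this direction should have a transition state that looks like the product, that is, a late one. Both critical distances were therefore expected to be fairly short already and close to one another, with the breaking bond guessed somewhat the longer of the two.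

Now to the calculation, beginning with the geometry. The four reacting atoms C5, C1, C7 and N2 form a ring of four atoms at the saddle point. The optimised saddle point has C5-C1 measuring 1.79 Å at the transition state. On this distance, the forecast of 2.05 Å for C5-C1 is 0.26 Å longer than the calculated value. For reference, the same contact ends as C5-C1 measuring 1.45 Å at the product end of the path. The bond to the nitrogen starts as N2-C5 measuring 1.39 Å at the reactant end of the path, and the saddle point shows N2-C5 measuring 2.04 Å at the transition state. The forecast of 2.15 Å for N2-C5 is 0.11 Å longer than the calculated value and counts as a hit.

The energy comes next, and its convention must be fixed beforehand: barriers are counted from the minimum at the reactant end of the path; unless something else is named they are given in electronic energy, in the gas phase, at M06-2X/def2-TZVP//B3LYP-D3(BJ)/def2-SVP. For the climb from `C=C1OC=C(O)N1C` the calculation finds a barrier in electronic energy above the minimum at the reactant end of the path at M06-2X/def2-TZVP//B3LYP-D3(BJ)/def2-SVP in the gas phase that comes to 76.0 kcal/mol. Set against that number, the blind forecast of 45.0 kcal/mol for the barrier in electronic energy above the minimum at the reactant end of the path at M06-2X/def2-TZVP//B3LYP-D3(BJ)/def2-SVP in the gas phase lies 31.0 kcal/mol under the calculated value. The step as a whole has a reaction energy in electronic energy between the minima at the two ends of the path at M06-2X/def2-TZVP//B3LYP-D3(BJ)/def2-SVP in the gas phase that comes to 20.8 kcal/mol.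

What remains is the place of the saddle point along the path, which is read from bond orders; by bond order is meant the Wiberg bond order in the IAO basis, by charge the IAO charge, at B3LYP-D3(BJ)/def2-SVP. Computed in this way, C5-C1 has made 49% of its change in bond order at the transition state, and N2-C5 has made 68% of its change in bond order. On average the two forming and breaking bonds stand at 58% of their change in bond order. As to where that places the saddle point, the blind forecast that the transition state would be late does not hold: the transition state is central.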